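`C[C:5]([CH:6]=[CH2:3])=[CH2:4].O=C1NC(=O)[CH:9]=[CH:2]1`

Student: When a paper quotes "the barrier" for this cycloaddition, which number is meant?

Tutor: Begin with the ring of six reacting atoms at the transition state: C2, C3, C6, C5, C4 and C9. The diene `C[C:5]([CH:6]=[CH2:3])=[CH2:4]` brings C3, C6, C5 and C4, and the imide `O=C1NC(=O)[CH:9]=[CH:2]1` brings C2 and C9. C3-C2 forms and C4-C9 forms. C3-C6, C5-C4 and C2-C9 each drop to a single bond, while C6-C5 rises to a double bond. The product is `C[C:5]1=[CH:6][CH2:3][C@@H:2]2C(=O)NC(=O)[C@@H:9]2[CH2:4]1`, and the saddle point treated is the exo one. How high does this one saddle point lie, and from where do we count? A convention has to come before any energy: the level is ωB97M-V/def2-TZVP//B3LYP-D3(BJ)/def2-SVP in the gas phase and the energies are given in electronic energy, unless something else is named; a barrier is counted from the separated molecules.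

Under that convention the computed result is a barrier of 15.4 kcal/mol in electronic energy above the separated molecules at ωB97M-V/def2-TZVP//B3LYP-D3(BJ)/def2-SVP in the gas phase. What happens as we move through the kinds of energy? With the vibrational ground level included we have a barrier of 16.7 kcal/mol in electronic energy with zero-point energy above the separated molecules at ωB97M-V/def2-TZVP//B3LYP-D3(BJ)/def2-SVP in the gas phase. Next comes a barrier of 16.2 kcal/mol in enthalpy above the separated molecules at ωB97M-V/def2-TZVP//B3LYP-D3(BJ)/def2-SVP in the gas phase. The free energy is a different matter, for the same saddle point now shows a barrier of 28.8 kcal/mol in free energy (harmonic, 1 atm) above the separated molecules at ωB97M-V/def2-TZVP//B3LYP-D3(BJ)/def2-SVP in the gas phase. How are the softest vibrations handled? With the alternative treatment the calculation finds a barrier of 29.5 kcal/mol in free energy (low modes after Grimme, 1 atm) above the separated molecules at ωB97M-V/def2-TZVP//B3LYP-D3(BJ)/def2-SVP in the gas phase. Then there is the standard state. For dissolved species the usual reference is a concentration of one mole per litre, whereas for a gas it is a pressure of one atmosphere. With that reference changed, the optimised structures yield a barrier of 27.6 kcal/mol in free energy (low modes after Grimme, 1 M) above the separated molecules at ωB97M-V/def2-TZVP//B3LYP-D3(BJ)/def2-SVP in the gas phase.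

Now the other question, the starting point of the count. The two partners form a complex on the way to the saddle point, and that complex is a zero of its own. Counting from it, we get a barrier of 17.3 kcal/mol in electronic energy above the complex of the two partners at ωB97M-V/def2-TZVP//B3LYP-D3(BJ)/def2-SVP in the gas phase. In free energy the same zero leads to a barrier of 19.6 kcal/mol in free energy (low modes after Grimme, 1 atm) above the complex of the two partners at ωB97M-V/def2-TZVP//B3LYP-D3(BJ)/def2-SVP in the gas phase. How far apart do the two zeros lie at the level of the geometries? There, counted from the complex of the two partners the barrier in electronic energy at B3LYP-D3(BJ)/def2-SVP in the gas phase is 3.2 kcal/mol higher than counted from the separated molecules. The depth of the complex is no sharp number here: in a double-zeta basis close partners borrow each other's basis functions, and that lowers both the complex and the transition state by a few kcal/mol against the separated molecules.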